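The forecaster could see the two drawn structures, the list of bonds that change, and the kind of barrier that was asked for; it could see no energy, no length and no bond order from the calculation. The structures are these: partner A is `[CH2:7]=[CH:4][C:8](=[CH2:1])F`, which bears C1, C4, C7 and C8, and partner B is `O=C1[CH:9]=[CH:2]C(=O)N1`, which bears C2 and C9. In partner A the fluorine stands on C8, an inner carbon of the four-carbon chain, and the two methylene carbons are C1 and C7. In partner B the carbons C2 and C9 share the double bond of a five-membered ring, and each of them is joined to a carbonyl group. In the product `O=C1NC(=O)[C@@H:2]2[CH2:1][C:8](F)=[CH:4][CH2:7][C@H:9]12` a new six-membered ring is fused to the imide ring. C1-C2 forms and C7-C9 forms, C4-C8 rises to a double bond, and C7-C4, C8-C1 and C9-C2 each drop to a single bond. At the saddle point the reacting atoms form a ring of six atoms, and the arrangement is endo.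

The forecaster reasoned that the two carbonyl groups would make the ring alkene a willing partner for the chain. The fluorine was thought to pull electron density through the sigma frame and to hand some of it back through its lone pairs, so the forecaster expected its net influence on the barrier to be slight. The barrier should then be that of an ordinary chain of this kind meeting a cyclic imide, and the forecaster reasoned that the cost of bringing the chain into its reactive shape would be part of it. For the geometry, the forecaster argued that lone-pair donation would push density toward C1, so C1-C2 should be somewhat the shorter of the two new bonds. The forecaster thought that the symmetry of the alkene would keep this difference slight. Both new bonds were expected to be long at the saddle point, and the forecaster concluded that the transition state would be central.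

The geometry comes first. The optimised saddle point has C7-C9 measuring 2.29 Å at the transition state; the forecast of 2.30 Å for C7-C9 was 0.01 Å too long, which counts as a hit. The same structure has C1-C2 measuring 2.26 Å. The forecast of 2.22 Å for C1-C2 was 0.04 Å too short, which counts as a hit. The motion across the saddle point belongs to a single imaginary frequency of 445i cm-1, and within it C1-C2 makes up 51% of the stretching of the two forming bonds in the imaginary mode.

How far the bonds have come is a question of bond orders, and here charges are IAO charges and bond orders are Wiberg bond orders in the IAO basis, at B3LYP-D3(BJ)/def2-SVP. By this count C7-C9 stands at 31% of its change in bond order at the transition state, and C1-C2 stands at 34% of its change in bond order. Within the chain the calculation finds a bond order of 1.32 for C4-C8. On the place of the saddle point along the path, the blind forecast that the transition state would be central does not hold: the saddle point is early.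

The height remains. For the energies, the level is ωB97M-V/def2-TZVP//B3LYP-D3(BJ)/def2-SVP in the gas phase and the energies are given in electronic energy, unless something else is named; a barrier is counted from the separated molecules. The product side lies at a reaction energy in electronic energy between the separate, relaxed molecules of the two sides at ωB97M-V/def2-TZVP//B3LYP-D3(BJ)/def2-SVP in the gas phase that comes to -49.2 kcal/mol. The climb to the saddle point comes out as a barrier of 14.1 kcal/mol in electronic energy above the separated molecules at ωB97M-V/def2-TZVP//B3LYP-D3(BJ)/def2-SVP in the gas phase. As to this height, the blind forecast of 17.5 kcal/mol for the barrier in electronic energy above the separated molecules at ωB97M-V/def2-TZVP//B3LYP-D3(BJ)/def2-SVP in the gas phase was 3.4 kcal/mol too high.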